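`COC(=O)C[C:3](CC(=O)OC)=[O+:6][O-:2].C[OH:1]`

Three bonds are on the table today, C3-O1, O2-H1 and O1-H1, and you find them in this reaction: `COC(=O)C[C:3](CC(=O)OC)=[O+:6][O-:2].C[OH:1]>>COC(=O)C[C:3](CC(=O)OC)([O:6][OH:2])[O:1]C`. The step drawn here, read from left to right, is an addition of the O-H bond of a single water or alcohol molecule across a carbonyl oxide, computed in the gas phase.

What stands on the left? The first molecule, `COC(=O)C[C:3](CC(=O)OC)=[O+:6][O-:2]`, is the carbonyl oxide: C3 is double-bonded to O6, O6 is bonded to O2, and the drawing puts a formal positive charge on O6 and a formal negative charge on O2. Beside O6, C3 carries two identical arms. Each arm is a methylene group joined to the carbonyl carbon of a methyl ester. The second molecule, `C[OH:1]`, is methanol: O1 carries a methyl group and H1.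

And on the right? You see one neutral molecule, `COC(=O)C[C:3](CC(=O)OC)([O:1]C)[O:6][OH:2]`. Which bonds are new? C3-O1 forms, and this puts a methoxy group on C3. O2-H1 forms as well, and O6, O2 and H1 make up a hydroperoxy group. Which bond is gone? O1-H1 breaks: H1 passes from O1 to O2. C3-O6 drops to a single bond, and neither O6 nor O2 bears a formal charge in the product. What does C3 carry now? It has four single bonds, two of them to oxygen: O1 of the methoxy group and O6 of the hydroperoxy group.

The two levels differ in how the energy is computed, not in the structures: the geometries are those of B3LYP-D3(BJ)/def2-SVP; a reaction energy is the difference between the separate, relaxed molecules of the two sides; all energies are electronic energies in the gas phase. The reaction energy of this step is -49.5 kcal/mol at B3LYP-D3(BJ)/def2-SVP, -40.2 kcal/mol at B3LYP-D3(BJ)/def2-TZVP: the reaction energy shifts by +9.3 kcal/mol. In this class, with 95 steps counted, the median shift is +8.8 kcal/mol, with eight of ten between +6.6 kcal/mol and +10.3 kcal/mol; this step is among those counted and lies inside that span. Given a further step of the class, the reaction energy at B3LYP-D3(BJ)/def2-TZVP is estimated as the one at B3LYP-D3(BJ)/def2-SVP plus 8.8 kcal/mol, allowing 2.2 kcal/mol, as far as that span reaches from the median; it is the shift's spread that the margin measures: how near either level comes to the true value is another matter. Applied to this step, the rule turns -49.5 kcal/mol into -40.7 kcal/mol (plus 8.8 kcal/mol), where B3LYP-D3(BJ)/def2-TZVP gives -40.2 kcal/mol; the two values lie 0.5 kcal/mol apart, inside the margin.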